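In the reaction `O=[c:5]1[o:4][c:2](-c2ccc(-c3ccc(Cl)cc3)s2)[n:6][s:1]1>>O=[C:5]=[O:4].Clc1ccc(-c2ccc([C:2]#[N+:6][S-:1])s2)cc1`, the bonds that have to be broken are C2-O4 and S1-C5, and no bond has to be made between atoms that start apart. The other two changes lie in bonds that stay: C2-N6 rises to a triple bond, and C5-O4 rises to a double bond.

The ring of the reactant has five atoms, in the sequence S1, C5, O4, C2, N6, and closes from N6 back to S1. C5 is a carbonyl carbon: it holds an exocyclic oxygen and is bonded to both O4 and S1. C2 carries the aryl substituent, a thiophene ring joined through a carbon next to its sulfur, with a para-chlorophenyl group on the other carbon next to that sulfur. None of the bonds of this substituent stands among those that change.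

Cutting the ring at the two named bonds divides it into two fragments. One holds C5, O4 and the exocyclic oxygen: this is carbon dioxide, with C5 between its two oxygens. The other is a nitrile sulfide. In it C2 keeps the aryl substituent, N6 is bonded to C2 and S1 and bears a formal positive charge, and S1, now bonded to N6 alone, bears a formal negative charge. The reactant as drawn has no formal charges, and the nitrile sulfide is neutral overall.

How high is the barrier to this break-up of the ring?

Energies are electronic, at B3LYP-D3(BJ)/def2-SVP; the barrier is counted from the minimum at the reactant end of the path; each number in a solvent rests on single points at the gas-phase geometries and is set against the gas phase; 0.5 kcal/mol or less counts as about the same. For the path from the ring to these two fragments, the calculation finds a barrier of 33.9 kcal/mol in the gas phase. In the conductor-like model acetonitrile lowers the barrier by 1.0 kcal/mol and toluene lowers it by 0.5 kcal/mol: the second counts as about the same as in the gas phase. In SMD acetonitrile lowers the barrier by 0.9 kcal/mol and toluene lowers it by 0.7 kcal/mol. The conductor-like model and SMD lie within 0.5 kcal/mol of each other in the barrier, for each solvent. Charges are IAO charges. The labelled atoms are the five ring atoms S1, C2, O4, C5 and N6, at which C2-O4 and S1-C5 break, C2-N6 rises to a triple bond and C5-O4 rises to a double bond. Signs aside, the labelled atoms bear 0.20 e less charge at the transition state than at the reactant end of the path. In every 100 steps computed alike whose labelled atoms bear over 0.10 e less charge, signs aside, at the transition state, acetonitrile in the conductor-like model lowers the barrier in 31, raises it in 34 and leaves it about the same in 35: this step belongs to the 31 with the lower barrier; in SMD acetonitrile lowers this step's barrier. With the geometries unchanged, a better level, ωB97M-V/def2-TZVP, gives this step a gas-phase barrier of 42.2 kcal/mol.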